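How high is the barrier of this step? You will get that figure at the end of our walk, but turn to the drawing first.

`[Pd+:5]<-1<-2(<-[P:3](C)(C)CC[P:4]1(C)C)(<-[CH2:2]=[CH:1]2C#N)[c:6]1c2[nH]cc(c2cc(C)c1)-c1ccc2c(n1)cccc2>>[Pd+:5]<-1<-2(<-[P:3](CC[P:4]2(C)C)(C)C)[C@@H:1](C#N)[CH2:2][c:6]21cc(C)cc1c2[nH]cc1-c1ccc2ccccc2n1`

In kind, the step is an insertion of an alkene into a bond between cationic palladium and an aryl carbon. Start at Pd5 and read outward. You find P3 and P4, joined through a carbon chain into one ring with the metal. You find the alkene C1 and C2 held side-on, with a nitrile group on C1. You find C6, a carbon of the benzene ring of an indole. That benzene ring also carries a methyl group, and the pyrrole ring of the indole carries a quinoline group. In the end drawing, C1 keeps its nitrile group and sits on Pd5 as an alkyl carbon. The source of both geometries and energies is OrbMol v2, a neural network potential.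

What is that chelate called? In the starting complex Pd5 holds bis(dimethylphosphino)ethane. Which atoms do the work? In the drawing C6-C2 forms while Pd5-C2 breaks and Pd5-C6 loosens. Does the aryl carbon let go of the metal? C6 stays on Pd5 at the end in a looser hold, drawn as an arrow. What sits opposite what on Pd5? On Pd5, C6 lies opposite P3 at the start and C1 opposite P4 at the end; forms with the ligands rearranged were not examined. And how does the alkene lie before it reacts? At the start the alkene already lies near the plane of the other ligands, and the cost of turning it from an upright form is not counted.

Now take the shape at the three points. How far along is the new bond? C6-C2 stands at 2.10 Å at the saddle point, against 2.71 Å at the start and 1.52 Å at the end. How far has the aryl carbon moved from the metal? Pd5-C6 runs from 2.06 Å at the start to 2.12 Å at the saddle. What happens to the hold on C2? At the transition state Pd5-C2 reads 2.32 Å; it is 2.35 Å at the start and 2.74 Å at the end. And on C1? Pd5-C1 is 2.15 Å at the saddle and 2.10 Å at the end. Does the alkene bond stretch? At the start C1-C2 is 1.36 Å, at the transition state 1.42 Å, at the end 1.54 Å. What do the phosphorus atoms do? Pd5-P3 is 2.36 Å at the start, 2.30 Å at the saddle and 2.23 Å at the end. Pd5-P4 runs from 2.26 Å through 2.29 Å at the saddle point to 2.36 Å.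

OrbMol v2 imitates ωB97M-V/def2-TZVPD; a small network taught at this level on similar steps corrected the electronic energies. What charge does the drawing carry? The system is a cation with one charge, treated without a counterion. The zero is the first minimum, in gas-phase electronic energy. Back, then, to the opening question: the step has to pass a barrier of 3.5 kcal/mol. One starting conformer lies behind the barrier. And where does the path finish? The step ends 31.3 kcal/mol below its start. Only this one step of the cycle was computed.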